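`C/[N+:6]([CH2-:3])=[CH:4]/[C:7](C)=O.FC(F)(F)[C:9]#[CH:10]`

What does exchanging the trifluoromethyl group on C9 of a terminal alkyne for an ethyl group do to the barrier and the transition state of its ring closure with a nitrogen-bearing partner?

Both reactions start from one and the same partner, `C/[N+:6]([CH2-:3])=[CH:4]/[C:7](C)=O`. In it N6 carries a positive formal charge and stands between C4, to which it is doubly bonded, and the methylene end C3, which carries the negative formal charge. C4 also bears an acetyl group. In both reactions this partner meets a terminal alkyne, with a hydrogen on C10, and in both the bonds C4-C9 and C3-C10 form. The triple bond C9-C10 of the alkyne is drawn double in the product, and the double bond C4-N6 of the partner is drawn single. Each product holds a five-membered ring.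

Only the alkyne differs. The trifluoromethyl member starts from `FC(F)(F)[C:9]#[CH:10]` and ends in `CC(=O)[C@H]1C(C(F)(F)F)=CCN1C`; the ethyl member starts from `CC[C:9]#[CH:10]` and ends in `CC[C:9]1=[CH:10][CH2:3][N:6](C)[C@@H:4]1[C:7](C)=[O:5]`. The varied group sits directly on C9, an atom that gains a bond. How high is the barrier in each member, and what do the two new bonds look like at each transition state?

For the energies, the level is ωB97M-V/def2-TZVP//B3LYP-D3(BJ)/def2-SVP in the gas phase, the energies are given in electronic energy and a barrier is counted from the separated molecules, unless something else is named. In the calculation, going from the trifluoromethyl member to the ethyl member raises the barrier in electronic energy above the separated molecules at ωB97M-V/def2-TZVP//B3LYP-D3(BJ)/def2-SVP in the gas phase by 7.0 kcal/mol, from 0.2 kcal/mol to 7.2 kcal/mol.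

Now the transition states. The bond that the substituted carbon gains is C4-C9, and its length is the next thing to look at. Here C4-C9 at the transition state of the trifluoromethyl member, 2.53 Å, is shorter than that bond at the transition state of the ethyl member, 2.59 Å. For the progress of each bond, by bond order is meant the Wiberg bond order in the IAO basis, at B3LYP-D3(BJ)/def2-SVP. How far has C4-C9 come? The share of its change in bond order that C4-C9 has made at the transition state of the trifluoromethyl member, 17%, and that at the transition state of the ethyl member, 18%, are about the same.

The other new bond joins C10, the carbon next to the changed one, to the methylene end C3. What is its length? C3-C10 at the transition state of the ethyl member, 2.24 Å, is shorter than that bond at the transition state of the trifluoromethyl member, 2.40 Å. How far has it come? The share of its change in bond order that C3-C10 has made at the transition state of the ethyl member, 30%, is larger than that at the transition state of the trifluoromethyl member, 22%.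

Within the trifluoromethyl member, C3-C10 at the transition state of the trifluoromethyl member, 2.40 Å, is shorter than C4-C9, 2.53 Å. Within the ethyl member, C4-C9 at the transition state of the ethyl member, 2.59 Å, is longer than C3-C10, 2.24 Å.

Where on the path does the transition state stand? The transition state is early in both members. And where does each step end? Between the two sides of each reaction, the reaction energy in electronic energy between the separate, relaxed molecules of the two sides at ωB97M-V/def2-TZVP//B3LYP-D3(BJ)/def2-SVP in the gas phase for the ethyl member, -71.4 kcal/mol, is higher than that for the trifluoromethyl member, -78.0 kcal/mol.

From the geometry optimisation itself, the barrier in electronic energy above the separated molecules at B3LYP-D3(BJ)/def2-SVP in the gas phase for the ethyl member, 3.6 kcal/mol, is higher than that for the trifluoromethyl member, -3.8 kcal/mol.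

Does the distance C3-C10 at the transition state go along with the barrier here?

In this pair the lower barrier in electronic energy above the separated molecules at ωB97M-V/def2-TZVP//B3LYP-D3(BJ)/def2-SVP in the gas phase goes with the longer C3-C10 distance at the transition state.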